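The question is how far along its path the saddle point of this step lies, and where that stands among the steps of its class.

At the reactant end of the path, before any bond has started to change, the molecule is `CO[C@H]1C(=O)C=C1OC(C)(C)C`, a ring of four carbon atoms. With its labels, the reaction as drawn is `CO[C@H:9]1[C:6](=O)[CH:8]=[C:5]1OC(C)(C)C>>CO/[CH:9]=[C:5](/OC(C)(C)C)[CH:8]=[C:6]=O`. As drawn, from left to right, this step is an electrocyclic ring opening of a cyclobutenone to a vinylketene.

Reading round the ring of the reactant gives C9, C6, C8, C5 and back to C9. C6 is the carbonyl carbon: it holds a doubly bonded oxygen and has no hydrogen. C8 is its neighbour on one side, and it carries one hydrogen and no other group. C8 and C5 share the ring's carbon-carbon double bond. C5 carries the tert-butoxy group through its oxygen. C9 closes the ring between C5 and C6, and it is the one saturated ring carbon: it bears the methoxy group and one hydrogen, and it is drawn as a stereocentre.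

The bond that breaks is C6-C9, the ring bond between the carbonyl carbon and the carbon with the methoxy group. Each end of that bond thus bears an oxygen, the carbonyl oxygen on C6 and the methoxy oxygen on C9. The tert-butoxy group stands on C5, the ring neighbour of C9. No new bond forms between atoms, and the ring is lost.

The remaining bonds of the ring shift their orders. C6-C8 rises to a double bond. C5-C9 rises to a double bond. C8-C5 drops to a single bond.

The product is the open chain `CO/[CH:9]=[C:5](\[CH:8]=[C:6]=O)OC(C)(C)C`, with its carbons in the sequence C9, C5, C8, C6. C6 now stands at the end of the chain with two double bonds, one to oxygen and one to C8, and this is the ketene end. Every group stays on the carbon that held it in the ring: the methoxy group on C9, now a carbon of a double bond, and the tert-butoxy group on C5, in the middle of the chain.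

How far a bond has come means the share that it has made of its change in Wiberg bond order between the path's two ends; energies are electronic, at B3LYP-D3(BJ)/def2-SVP, in the gas phase, counted from the minimum at the reactant end of the path. The barrier comes to 31.8 kcal/mol, the reaction energy to +1.4 kcal/mol. The saddle point in numbers: C6-C9 2.15 Å (bond order 0.37). At the saddle point the breaking bond has come 62% of its way; its class, 632 steps computed alike, has a median of 59%, with eight of ten from 56% to 63%: this step lies at the upper edge of that span, within a point of its end. These steps split at their median reaction energy, -1.5 kcal/mol: the half with the lower reaction energies has its saddle points at a median of 58%, the other half at 60%: in this class the bonds have come less far at the saddle points of the steps with the lower reaction energies; this step is of the half with the higher reaction energies. Three classes, computed alike and ordered by their median reaction energies, each with that median and, behind it, the median of how far the bonds have come at its saddle points: a 1,3-dipolar cycloaddition of a diazo compound to an alkyne, 233 steps: -44.0 kcal/mol, 27%; a six-electron ring closure of a dienylketene to a cyclohexa-2,4-dienone, 94 steps: -28.2 kcal/mol, 28%; this step's class, 632 steps: -1.5 kcal/mol, 59%. A next step of this step's class has 4 points to allow for around the class's median: eight of ten or more of its steps keep within that; less far the lower that next step's reaction energy.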